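Question: for the step `[H]/N=[C:4](\N)[N:9](O)CC.[CH4:6]>>[H]/N=[C:4](\N)[CH3:6].CC[NH:9]O`, what would somebody who sees only the structures forecast for the transition state and its barrier, and what does the calculation give?

The forecaster thought at once of a four-centre exchange in which methane is split over a carbon-nitrogen single bond. The drawn structures show what has to change. In the reactants `[H]/N=[C:4](\N)[N:9](O)CC` and `[CH4:6]`, C4 is bonded to N9, which carries a hydroxyl group and an ethyl group, and H6 is bonded to C6. In the products `[H]/N=[C:4](\N)[CH3:6]` and `CC[NH:9]O`, the methyl carbon sits on C4 and the hydrogen sits on N9. C6-C4 forms, N9-H6 forms, H6-C6 breaks and N9-C4 breaks, and the four reacting atoms make a ring of four at the saddle point.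

The forecaster reasoned that nothing polar or radical would assist the exchange. It reasoned that the carbon-hydrogen bond of methane is strong and unactivated, and that a four-membered arrangement would give poor orbital overlap. The barrier was therefore expected to be very high. The forecaster argued that the oxygen next to N9 should weaken the bond from N9 to C4, and that the two other nitrogen atoms on C4 should stabilise the charge developing there. These effects were expected to soften the barrier somewhat. For the geometry, the forecaster expected the forming C6-C4 contact to be still long. It expected H6-C6 to be stretched, with the hydrogen not yet wholly handed over. The forecaster judged that the trade of bonds should leave the two sides close in energy. With that and a symmetric ring, the transition state was expected to be central.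

Now the calculation, geometry before energy. The saddle point shows lengths of 2.48 Å for C6-C4 and 1.07 Å for N9-H6 and 1.90 Å for H6-C6 and 1.53 Å for N9-C4 at the transition state. For the electronic side of the same picture, by bond order is meant the Wiberg bond order in the IAO basis, by charge the IAO charge, at B3LYP-D3(BJ)/def2-SVP on the data set's geometries. On the two bonds to the hydrogen: H6-C6 stands at 85% of its change in bond order at the transition state, and N9-H6 stands at 76% of its change in bond order. On the two bonds to C4: C6-C4 stands at 23% of its change in bond order, and N9-C4 stands at 23% of its change in bond order. Over the whole ring, the four forming and breaking bonds have made 52% of their change in bond order on average, and the calculation gives a synchronicity of 0.63 at the transition state. The methyl carbon appears as C6 with a charge of -0.81 e at the transition state, next to C4 with a charge of 0.33 e.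

For the energies a convention is needed: the level is B3LYP-D3/TZVP in the gas phase and the energies are given in electronic energy, unless something else is named; a barrier is counted from the separate reactants, each as the data set optimised it on its own. The energies are the RGD1 data set's own, at B3LYP-D3/TZVP; the set assigned the saddle point to this reaction with a trained classifier and reports no path followed from it at a DFT level; bond orders and charges are ours, at B3LYP-D3(BJ)/def2-SVP on the data set's geometries. The calculation gives a 77.9 kcal/mol barrier in electronic energy at B3LYP-D3/TZVP in the gas phase (above the separate reactants, each as the data set optimised it on its own). Between the two sides it gives a 4.7 kcal/mol reaction energy in electronic energy at B3LYP-D3/TZVP in the gas phase (between the molecules of the two sides, each as the data set optimised it on its own). For the back reaction it gives a 73.2 kcal/mol reverse barrier in electronic energy at B3LYP-D3/TZVP in the gas phase (above the separate products, each as the data set optimised it on its own).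

The verdicts come item by item. On the barrier: the blind forecast of 68.0 kcal/mol for the barrier in electronic energy at B3LYP-D3/TZVP in the gas phase (above the separate reactants, each as the data set optimised it on its own) lies 9.9 kcal/mol under the calculated value. On the forming carbon-carbon bond: the blind forecast of 2.15 Å for C6-C4 at the transition state is 0.33 Å shorter than the calculated value. On the breaking bond of methane: the forecast of 1.40 Å for H6-C6 is 0.50 Å shorter than the calculated value. On the position of the saddle point: the blind forecast that the transition state would be central holds: the transition state is central.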